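On seeing `NC(=O)[CH2:1][CH2:6]O`, the forecaster thought of a ring of four atoms through which molecular hydrogen would leave two neighbouring carbons. The drawn structures say this much to anyone. C1 carries the amide group and the hydrogen H1. C6 carries the hydroxyl group and the hydrogen H6. In the step `NC(=O)[CH2:1][CH2:6]O>>[H][H].NC(=O)/[CH:1]=[CH:6]\O`, C1-H1 breaks, C6-H6 breaks and H1-H6 forms, and the products are `[H][H]` and `NC(=O)/C=C\O`. What has to be known beyond that? How high the climb is, where on the way the saddle point lies, and how far each bond from carbon to hydrogen has stretched there.

The forecaster reasoned that a loss of hydrogen through four centres, with no catalyst and no radical to help, should be disfavoured by its orbitals and should therefore cost a great deal. It thought that the amide carbonyl would make H1 protic, and that the hydroxyl group would make H6 hydridic. The forecaster pictured the new molecule being put together from a proton and a hydride across the ring. It reasoned that this polarisation, along with the conjugation expected in the product, should take something off the cost of the unsubstituted case. The forecaster argued that two strong bonds to hydrogen would be traded for too little in return, so that the transition state should lie late. The forecaster concluded that the protic bond on C1 should be the more stretched of the two.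

Which of these thoughts can be put to a number? The geometry comes first. The starting minimum has C1-H1 measuring 1.10 Å at the reactant end of the path and C6-H6 measuring 1.11 Å. At the saddle point the calculation gives H1-H6 at 1.13 Å and C1-H1 at 1.50 Å and C6-H6 at 1.57 Å at the transition state. How do the two breaking bonds stand to one another there? In length, C6-H6 at the transition state, 1.57 Å, is longer than C1-H1, 1.50 Å. By this measure, the forecaster's guess that C1-H1 would be the more stretched bond does not hold. The vibration that carries the molecule over the top is a single imaginary frequency of 1976i cm-1, and within it H1-H6 makes up 46% of the stretching of the three forming and breaking bonds in the imaginary mode.

Lengths alone do not tell how much bonding is left, and for that a convention is needed: the charges are IAO charges and the bond orders are of Wiberg's kind, in the IAO basis, at B3LYP-D3(BJ)/def2-SVP. By that count the bond order of C1-H1 at the transition state, 0.23, is smaller than that of C6-H6, 0.34. The new bond between the hydrogens is the next to ask about, and H1-H6 stands at 19% of its change in bond order at the transition state. Over the whole ring, the three forming and breaking bonds have made 53% of their change in bond order on average. Is there a proton and a hydride in it? The calculation gives H1 with a charge of 0.15 e at the reactant end of the path and H6 with a charge of 0.11 e. At the top it gives H1 with a charge of 0.28 e at the transition state and H6 with a charge of -0.15 e. The carbons are C1 with a charge of -0.39 e and C6 with a charge of 0.13 e.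

Now the energy, and before it the terms in which it is counted: unless something else is named, an energy here is an electronic energy at ωB97M-V/def2-TZVP on geometries from B3LYP-D3(BJ)/def2-SVP in the gas phase, and a barrier is counted from the minimum at the reactant end of the path. How high is the climb, and how much does the answer hang on the method? According to the calculation, the same saddle point gives a barrier in electronic energy above the minimum at the reactant end of the path in the gas phase of 103.9 kcal/mol at B3LYP-D3(BJ)/def2-SVP, 108.5 kcal/mol at M06-2X/def2-TZVP and 108.2 kcal/mol at ωB97M-V/def2-TZVP. Across the whole step the calculation gives a reaction energy of 32.4 kcal/mol in electronic energy between the minima at the two ends of the path at ωB97M-V/def2-TZVP//B3LYP-D3(BJ)/def2-SVP in the gas phase. As to the form of the way, the path has a single stage.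

What remains is to go through the items one at a time. On the height of the climb: the blind forecast of 98.0 kcal/mol for the barrier in electronic energy above the minimum at the reactant end of the path at ωB97M-V/def2-TZVP//B3LYP-D3(BJ)/def2-SVP in the gas phase came out 10.2 kcal/mol too low. On the place of the saddle point: the blind forecast that the transition state would be late does not hold: the transition state is central. On the bond at the carbon next to the amide group: the blind forecast of 1.50 Å for C1-H1 at the transition state came out exactly right, which counts as a hit. On the bond at the carbon with the hydroxyl group: the forecast of 1.40 Å for C6-H6 came out 0.17 Å too short.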